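How do I read `N[c:1]1[cH:9]o[c:5](O)[c:2]1N>>N[C:1]1=[C:2](N)[C:5]2(O)O[CH:9]21`: which bonds are made and broken, and how far does its barrier carry from one calculation to another?

C5-C9 is the one bond to be made, and the bonds that answer to it are C5-C2, C2-C1 and C1-C9, which all stay and change their order. A class means here the same pattern of bonds that form, break or change their order, between the same elements; its members are steps of two public data sets, computed anew.

Start with the reactant. It is a furan, a ring of five atoms: the ring oxygen is joined to C5 and to C9, and the carbons run C9, C1, C2, C5 around the rest of the ring. Drawn with localised double bonds, the ring has them at C1-C9 and C5-C2, with C2-C1 as the single bond between them. Every ring carbon carries something. C1 bears an amino group, C2 bears a second amino group, C5 bears a hydroxy group, and C9 bears a hydrogen. The two carbons that meet, C5 and C9, are the two neighbours of the ring oxygen, and the whole carbon chain of the ring lies between them on the other side.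

Now the changes. C5-C9 forms, linking those two neighbours directly. C5-C2 drops to a single bond, C1-C9 drops to a single bond, and C2-C1 rises to a double bond.

The product is an isomer of the reactant and a bicycle. A four-membered ring of C1, C2, C5 and C9 now carries its double bond at C2-C1, with an amino group at each end, and it shares the new bond C5-C9 with a three-membered ring closed by the oxygen. C5 keeps its hydroxy group and C9 its hydrogen.

Counted from the minimum at the reactant end of the path: electronic energies, gas phase, geometries from B3LYP-D3(BJ)/def2-SVP throughout. Between M06-2X/def2-TZVP and ωB97M-V/def2-TZVP this step's barrier moves by -1.2 kcal/mol: from 78.3 kcal/mol to 77.1 kcal/mol. For that change the class's median is -1.2 kcal/mol over 59 steps computed alike; eight of ten lie between -2.1 kcal/mol and -0.6 kcal/mol; this step lies inside that span. For a next step of this class computed alike: add the class's median to the barrier at M06-2X/def2-TZVP and allow for 0.9 kcal/mol: in eight of ten or more of these steps the sum lay that near the barrier at ωB97M-V/def2-TZVP. On this step itself 78.3 kcal/mol with the median added gives 77.1 kcal/mol, 0.0 kcal/mol from the 77.1 kcal/mol at ωB97M-V/def2-TZVP: within that allowance; taken as it is, the barrier at M06-2X/def2-TZVP misses that at ωB97M-V/def2-TZVP by 1.2 kcal/mol; this step is itself among the 59 steps counted.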